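Student: How would I work out what the saddle point looks like, and how high it stands, when carbon dioxide adds across a vinylic carbon-hydrogen bond?

Here is the problem as it is set. Take the reaction `C=[CH:8]C#N.O=[C:3]=[O:6]>>C=[C:8](C#N)[O:6][CH:3]=O`. Find the barrier and the lengths of C3-H8, C8-O6 and C8-H8 at the transition state. On the convention: what follows is electronic energy at B3LYP-D3/TZVP in the gas phase wherever nothing else is named, with each barrier counted from the separate reactants, each as the data set optimised it on its own. Bond orders and charges are ours, at B3LYP-D3(BJ)/def2-SVP on the geometries of the RGD1 data set; the energies are that set's own, at B3LYP-D3/TZVP; the set assigned the saddle point to this reaction with a trained classifier, and it reports no path followed from it at a DFT level.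

Begin with the drawn structures. The reactant `C=[CH:8]C#N` has a carbon-carbon double bond, and C8 carries both the cyano group and H8. The other reactant is `O=[C:3]=[O:6]`, with C3 between two oxygens, one of them O6. In the product `C=[C:8](C#N)[O:6][CH:3]=O`, O6 sits between C8 and C3, and the former H8 is on C3. So C8-H8 breaks, C3-H8 forms and C8-O6 forms. The double bond between the carbons and the cyano group are drawn alike on both sides. The four reacting atoms C8, H8, C3 and O6 make a ring of four atoms at the transition state.

Now the question of height. The forecaster reasoned that a ring this small is orbitally awkward. It reasoned that H8 would have to go over with some hydridic character to a carbon that it judged only weakly electrophilic. The forecaster thought the vinylic bond to hydrogen a strong one to give up. It thought the cyano group should make C8 poor in electrons, and that this should work against both the new bond to oxygen and the release of H8. The forecaster argued that carbon dioxide would have to bend and would get little back for it. From all this it expected a very high barrier.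

The calculation gives a barrier in electronic energy at B3LYP-D3/TZVP in the gas phase (above the separate reactants, each as the data set optimised it on its own) that comes to 103.9 kcal/mol. On the barrier: the blind forecast of 68.0 kcal/mol for the barrier in electronic energy at B3LYP-D3/TZVP in the gas phase (above the separate reactants, each as the data set optimised it on its own) was 35.9 kcal/mol too low. For the two sides the calculation gives a reaction energy in electronic energy at B3LYP-D3/TZVP in the gas phase (between the molecules of the two sides, each as the data set optimised it on its own) that comes to 26.5 kcal/mol. The way back has a reverse barrier in electronic energy at B3LYP-D3/TZVP in the gas phase (above the product as the data set optimised it on its own) that comes to 77.4 kcal/mol.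

Next, the geometry. The forecaster expected C8-H8 to be appreciably stretched but not broken. It expected C8-O6 to be clearly forming though short of its final length, since it thought the contact between the two heavy atoms should develop more slowly than the hydrogen transfer.

The calculated saddle point shows lengths of 1.28 Å for C3-H8 and 1.95 Å for C8-O6 and 1.49 Å for C8-H8 at the transition state. On the carbon-oxygen contact: the forecast of 1.95 Å for C8-O6 was exactly right, which counts as a hit. On the breaking bond: the forecast of 1.38 Å for C8-H8 was 0.11 Å too short, which counts as a hit.

How far has each bond changed in that one picture? A word on the measure: bond orders are Wiberg bond orders in the IAO basis and charges are IAO charges, at B3LYP-D3(BJ)/def2-SVP on the data set's geometries. For the two bonds at C8: C8-H8 has made 66% of its change in bond order at the transition state, and C8-O6 has made 34% of its change in bond order. For the new bond to hydrogen: C3-H8 has made 57% of its change in bond order. Comparing the two forming bonds: at the transition state, C8-O6 is less advanced than C3-H8. Within carbon dioxide, the calculation gives a C3-O6 bond order of 1.41 at the transition state. Over the whole ring, on average the three forming and breaking bonds stand at 52% of their change in bond order, and the saddle point is central.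

The answer: a barrier of 103.9 kcal/mol in electronic energy at B3LYP-D3/TZVP in the gas phase (above the separate reactants, each as the data set optimised it on its own); C3-H8 at 1.28 Å and C8-O6 at 1.95 Å and C8-H8 at 1.49 Å at the transition state.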